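`CC[N+:3](=[CH2:1])[O-:7].Fc1ccccc1[C:5]#[CH:9]>>CC[N:3]1[CH2:1][C:5](c2ccccc2F)=[CH:9][O:7]1`

`CC[N+:3](=[CH2:1])[O-:7].FC(F)[C:5]#[CH:9]>>CC[N:3]1[CH2:1][C:5](C(F)F)=[CH:9][O:7]1`

Read from left to right, both reactions drawn here are of one class: each is a 1,3-dipolar cycloaddition of a nitrone to an alkyne.

One thing changes between the two drawings: the group on C5 of the alkyne. The 2-fluorophenyl member has a benzene ring there, with fluorine on the ring carbon next to the point of attachment. The difluoromethyl member has a single carbon there, bearing two fluorines and one hydrogen. The nitrone is the same molecule in both: C1 is a methylene end double-bonded to N3, N3 carries an ethyl group and a formal positive charge, and O7 sits on N3 with a formal negative charge. Both alkynes are terminal: C5 is triple-bonded to C9, and C9 carries one hydrogen. In both members, C1-C5 forms and O7-C9 forms. No bond breaks as drawn. C1-N3 drops to a single bond, and C5-C9 is drawn as a double bond in the product. The changed group stands directly on C5, an atom that gains a bond, and C5 is bonded to C9, the other alkyne atom that gains one. Each product is a neutral ring of five atoms, running N3, C1, C5, C9, O7 and back to N3, with the ethyl group on N3 and the member's group on C5.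

Each structure is the one optimised at B3LYP-D3(BJ)/def2-SVP, whatever the level of its energy; two barriers that lie 1.0 kcal/mol or less apart count as too close to call; both members' barriers are counted from the separated molecules; the barriers are given in electronic energy, in the gas phase.

At B3LYP/def2-SVP one finds a barrier of 14.5 kcal/mol for the 2-fluorophenyl member and of 10.3 kcal/mol for the difluoromethyl member: the two lie 4.2 kcal/mol apart, and the difluoromethyl member has the lower barrier.

For the 2-fluorophenyl member the barrier at B3LYP-D3(BJ)/def2-SVP is 7.0 kcal/mol, for the difluoromethyl member it is 3.5 kcal/mol; the difluoromethyl member's is the lower by 3.5 kcal/mol.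

With the change of level the 2-fluorophenyl member's barrier moves by -7.5 kcal/mol and the difluoromethyl member's by -6.8 kcal/mol; the gap, the difluoromethyl member's barrier less the 2-fluorophenyl member's, goes from -4.2 kcal/mol to -3.5 kcal/mol: a move of 0.7 kcal/mol.

With 334 pairs of 339 reactions of this class counted, by size, the median move is 7.4 kcal/mol for a barrier and 0.6 kcal/mol for a gap, and eight gaps of ten move by 1.1 kcal/mol or less; where the gap is called at B3LYP/def2-SVP, in 221 pairs, the order holds at B3LYP-D3(BJ)/def2-SVP in 190, turns in 2 and is too close to call in 29; this pair is one of those counted.

With a further pair of the class in view, what the gap is at B3LYP/def2-SVP serves as the estimate at B3LYP-D3(BJ)/def2-SVP, and eight of ten stay within 1.1 kcal/mol of that; the barriers themselves move at least twice as far: 7.4 kcal/mol in the median against 0.6 kcal/mol; how true either level is lies outside these numbers.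

Worked on this pair: a move of 0.7 kcal/mol, within the allowance of 1.1 kcal/mol; and the order stands: the lower barrier is the difluoromethyl member's at B3LYP/def2-SVP and at B3LYP-D3(BJ)/def2-SVP.

How often such an estimate holds was counted on some computed cases of the class; for further cases it may hold less often.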